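On seeing `[H]/[N:2]=[C:1](\C#N)[NH:7][CH2:3]C` next to `C[CH-:3][NH+:7]=[C:1]([NH2:2])C#N`, the forecaster pictured a hydrogen shift within one molecule. H3 sits on the saturated carbon C3 and has to reach the imine nitrogen N2. C3-H3 breaks and N2-H3 forms. The reacting atoms C3, N7, C1, N2 and H3 make up a ring of five. As drawn, the product carries a formal negative charge on C3 and a formal positive charge on N7, while the reactant carries no formal charge at all.

The forecaster reasoned that a product with separated charges should lie well above the neutral reactant. It reasoned that a step of this kind should have a transition state that looks like the product. The forecaster therefore expected a late saddle point. For the geometry it expected the bond from carbon to hydrogen to be considerably stretched, and it expected the new bond from nitrogen to hydrogen to be only moderately extended beyond its final length.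

For the barrier the forecaster argued from several features. It thought that the hydrogen would be hard to remove from an alkyl carbon that has little to steady a negative charge. It judged that N2 should be a weak base in the neutral molecule. The forecaster reasoned that the small ring would force a bent arrangement of carbon, hydrogen and nitrogen, which it thought would weaken the bonding around the moving hydrogen. It also reasoned that the cost of reorganisation should already be paid at the saddle point. From all this a high barrier was expected.

The geometry comes next. The calculation starts from C3-H3 measuring 1.10 Å at the reactant end of the path and ends with N2-H3 measuring 1.02 Å at the product end of the path. Between these ends the calculation places a saddle point with N2-H3 at 1.21 Å and C3-H3 at 1.61 Å at the transition state. On the course of the reaction, the path runs in one stage. How far have the bonds changed at that point? In what follows, by bond order is meant the Wiberg bond order in the IAO basis, by charge the IAO charge, at B3LYP-D3(BJ)/def2-SVP. The calculation gives C3-H3 with a bond order of 0.33 at the transition state and N2-H3 with a bond order of 0.57. According to the calculation, the two forming and breaking bonds have made 63% of their change in bond order on average. The charge on the carbon that gives up its hydrogen goes from C3 with a charge of -0.12 e at the reactant end of the path to C3 with a charge of -0.27 e at the transition state.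

The question of the energy remains. For this, energies are given in electronic energy at M06-2X/def2-TZVP//B3LYP-D3(BJ)/def2-SVP in the gas phase, unless something else is named, and a barrier is counted from the minimum at the reactant end of the path. The calculation gives a barrier of 49.6 kcal/mol in electronic energy above the minimum at the reactant end of the path at M06-2X/def2-TZVP//B3LYP-D3(BJ)/def2-SVP in the gas phase. For the step as a whole it gives a reaction energy of 30.7 kcal/mol in electronic energy between the minima at the two ends of the path at M06-2X/def2-TZVP//B3LYP-D3(BJ)/def2-SVP in the gas phase.

The guesses can now be taken one by one. On the place of the saddle point along the path, the blind forecast that the transition state would be late holds: the saddle point is late. On the new bond to nitrogen, the blind forecast of 1.25 Å for N2-H3 at the transition state came out 0.04 Å too long, which counts as a hit. On the bond that is given up at carbon, the forecast of 1.45 Å for C3-H3 came out 0.16 Å too short. On the energy, the blind forecast of 56.0 kcal/mol for the barrier in electronic energy above the minimum at the reactant end of the path at M06-2X/def2-TZVP//B3LYP-D3(BJ)/def2-SVP in the gas phase came out 6.4 kcal/mol too high.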